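Two bonds have to be made in `C[CH:8]=[C:9]=O.COC[CH:4]=[O:3]>>COC[C@H:4]1[C@@H:8](C)[C:9](=O)[O:3]1`: C8-C4 and C9-O3. Nothing is broken outright: C8-C9 drops to a single bond, and C4-O3 drops to a single bond. As drawn, from left to right, this step is a [2+2] cycloaddition of a ketene with a carbonyl compound to a beta-lactone.

All of this can be read off the drawing. The height of the pass between the two ends cannot. How high is it, and what exactly does that height count? One saddle point can be quoted as several numbers, all of them correct, and a careful reader wants to know which one is on the table. The terms come before the figure: unless something else is named, an energy here is an electronic energy at ωB97M-V/def2-TZVP on geometries from B3LYP-D3(BJ)/def2-SVP in the gas phase, and a barrier is counted from the separated molecules. On those terms the calculation has a barrier of 22.8 kcal/mol in electronic energy above the separated molecules at ωB97M-V/def2-TZVP//B3LYP-D3(BJ)/def2-SVP in the gas phase.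

What has to be known next? The zero-point energy of the vibrations. Once it is included, the saddle point stands at a barrier of 24.4 kcal/mol in electronic energy with zero-point energy above the separated molecules at ωB97M-V/def2-TZVP//B3LYP-D3(BJ)/def2-SVP in the gas phase.

What has to be known after that? The enthalpy of activation is the enthalpy of the saddle point minus that of the starting molecules, with zero-point and thermal energy included. Here the saddle point carries a barrier of 23.6 kcal/mol in enthalpy above the separated molecules at ωB97M-V/def2-TZVP//B3LYP-D3(BJ)/def2-SVP in the gas phase.

Free energy is the next thing to pin down. The calculation puts the saddle point at a barrier of 36.7 kcal/mol in free energy (harmonic, 1 atm) above the separated molecules at ωB97M-V/def2-TZVP//B3LYP-D3(BJ)/def2-SVP in the gas phase. How much hangs on the low modes? Their other treatment leads to a barrier of 37.3 kcal/mol in free energy (low modes after Grimme, 1 atm) above the separated molecules at ωB97M-V/def2-TZVP//B3LYP-D3(BJ)/def2-SVP in the gas phase. And what does the standard state do to these figures? With the other standard state, the two treatments arrive at a barrier of 34.8 kcal/mol in free energy (harmonic, 1 M) above the separated molecules at ωB97M-V/def2-TZVP//B3LYP-D3(BJ)/def2-SVP in the gas phase and at a barrier of 35.4 kcal/mol in free energy (low modes after Grimme, 1 M) above the separated molecules at ωB97M-V/def2-TZVP//B3LYP-D3(BJ)/def2-SVP in the gas phase.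

One question remains about the method. What happens if the geometries stay as they are and only the electronic energy is taken anew? The barrier in electronic energy above the separated molecules in the gas phase, always with the saddle point and the minima on both sides as optimised at B3LYP-D3(BJ)/def2-SVP, comes to 19.1 kcal/mol at B3LYP-D3(BJ)/def2-SVP, 22.1 kcal/mol at B3LYP-D3(BJ)/def2-TZVP, 23.5 kcal/mol at M06-2X/6-311+G(d,p), 17.0 kcal/mol at PBE0-D3(BJ)/def2-SVP and 22.8 kcal/mol at ωB97M-V/def2-TZVP. Each of these can also be read as a shift from the method that made the geometries. Set against B3LYP-D3(BJ)/def2-SVP, B3LYP-D3(BJ)/def2-TZVP//B3LYP-D3(BJ)/def2-SVP raises the barrier, counted from the separated molecules, by 3.0 kcal/mol, both in electronic energy in the gas phase. Likewise, set against B3LYP-D3(BJ)/def2-SVP, M06-2X/6-311+G(d,p)//B3LYP-D3(BJ)/def2-SVP raises the barrier, counted from the separated molecules, by 4.5 kcal/mol, both in electronic energy in the gas phase. In the same way, set against B3LYP-D3(BJ)/def2-SVP, PBE0-D3(BJ)/def2-SVP//B3LYP-D3(BJ)/def2-SVP lowers the barrier, counted from the separated molecules, by 2.1 kcal/mol, both in electronic energy in the gas phase.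

Where does the step lead? The product `COC[C@@H]1OC(=O)[C@@H]1C` holds a four-membered ring. The method of the geometries gives a -27.1 kcal/mol reaction energy in electronic energy between the minima at the two ends of the path at B3LYP-D3(BJ)/def2-SVP in the gas phase. The calculation closes the account with a -29.2 kcal/mol reaction energy in electronic energy between the minima at the two ends of the path at ωB97M-V/def2-TZVP//B3LYP-D3(BJ)/def2-SVP in the gas phase.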